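When I get a drawing like this, I go to the groups on the reacting atoms before anything else. The nitrile sulfide `CCC[C:5]#[N+:8][S-:4]` has a propyl chain on C5, and C5 is tied by a triple bond to N8, which in turn carries S4. N8 holds the formal positive charge and S4 the formal negative charge. S4 carries nothing else, and N8 has no group of its own. The alkyne `C[C:2]#[C:6]C(F)F` has a group on each end: C2 carries a methyl group, and C6 carries a difluoromethyl group, whose carbon holds two fluorine atoms and one hydrogen. The two ends of that triple bond are different. The whole reaction as drawn, with its labels, is `CCC[C:5]#[N+:8][S-:4].C[C:2]#[C:6]C(F)F>>CCC[c:5]1[n:8][s:4][c:6](C(F)F)[c:2]1C`.

As drawn, from left to right, this step is a 1,3-dipolar cycloaddition of a nitrile sulfide to an alkyne.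

Now the bookkeeping, the way I do it with a pencil. C5-C2 forms, joining the carbon with the propyl chain to the carbon with the methyl group. S4-C6 forms, joining the sulfur to the carbon with the difluoromethyl group. Those are the two new bonds. Nothing is broken outright in the drawing, and every atom of the two starting molecules is still there on the right. C5-N8 is drawn as a triple bond on the left and as a ring bond on the right, and the same goes for C2-C6.

The product `CCC[c:5]1[n:8][s:4][c:6](C(F)F)[c:2]1C` is a five-membered ring holding one sulfur, one nitrogen and three carbons. Going round it, the order is C5, N8, S4, C6, C2, and back to C5. The formal charges of the nitrile sulfide are gone from the drawing of the product. Every ring carbon carries a group: propyl on C5, methyl on C2, difluoromethyl on C6. C2, with its methyl group, sits between the other two ring carbons. The difluoromethyl group stands on the ring carbon next to the sulfur, and the propyl chain stands on the ring carbon next to the nitrogen. The nitrogen and the sulfur remain neighbours, as they were in the nitrile sulfide.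

How far a bond has come means the share that it has made of its change in Wiberg bond order between the path's two ends; energies are electronic, at B3LYP-D3(BJ)/def2-SVP, in the gas phase, counted from the complex of the two partners. 17.7 kcal/mol up to the saddle point, -68.6 kcal/mol from end to end of the path. The saddle point in numbers: C5-C2 2.36 Å (bond order 0.21) and S4-C6 2.70 Å (bond order 0.21). There the two forming bonds have come 18% of their way on the mean; in its class, 205 steps computed alike, the median is 18% and eight of ten lie between 16% and 20%: this step lies inside that span. Cut in two at their median reaction energy, -75.4 kcal/mol, these steps part so: the more downhill half has its saddle points at a median of 17%, the other half at 19%: in this class the bonds have come less far at the saddle points of the more downhill steps; this step is of the less downhill half. Three classes, computed alike and ordered by their median reaction energies, each with that median and, behind it, the median of how far the bonds have come at its saddle points: this step's own class, 205 steps: -75.4 kcal/mol, 18%; 66 steps of the kind a transfer of two hydrogens from formic acid to a carbonyl group, drawn as one step: -17.7 kcal/mol, 42%; 74 steps of the kind a loss of dinitrogen from a 2,5-disubstituted tetrazole to a nitrile imine: +20.4 kcal/mol, 68%. Within 2 points of the median of this step's class: there lie eight of ten or more of its steps, and so much a next step of the class has to allow for; less far the more downhill that next step is.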